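Let us take this one from the drawing alone: `Cc1ccc(/[CH:1]=[CH:7]\[CH2:3][B:2](C)C)cc1>>Cc1ccc([C@@H:1]([B:2](C)C)[CH:7]=[CH2:3])cc1`. What sits on the reacting atoms in the reactant? C1 carries a para-tolyl group and one hydrogen, and it is joined by a double bond to C7. C7 carries one hydrogen and links on to C3, a methylene carbon. C3 holds the boron, B2, and B2 carries two methyl groups, which gives you a boron with three carbons around it. And the right-hand side? You see the same chain, C1, C7, C3, but the boron has changed its address. It now stands on C1, next to the para-tolyl group, and C3 has become the methylene end of a vinyl group. C1 now carries four different groups: hydrogen, boron, the ring and the vinyl group, and the product is drawn with a defined configuration at that carbon.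

Which bonds must change? Count them with me. One bond to boron has to form, B2-C1, and one has to break, B2-C3. The double bond changes places as well: C3-C7 rises to a double bond and C7-C1 drops to a single bond. No atom comes in from outside and none leaves, so reactant and product are isomers. The methyl group on the ring and the two methyl groups on boron stand unchanged on both sides. Everything happens across three carbons: boron leaves one end of the allyl unit and arrives at the other, and the middle carbon, C7, keeps its hydrogen and never bonds to boron. How high is the saddle point between these two structures?

Energies are electronic, at B3LYP-D3(BJ)/def2-SVP; the barrier is counted from the minimum at the reactant end of the path; each number in a solvent rests on single points at the gas-phase geometries and is set against the gas phase; 0.5 kcal/mol or less counts as about the same. For this shift of boron, the calculation gives a barrier of 16.3 kcal/mol in the gas phase. The conductor-like model lowers the barrier by 0.6 kcal/mol in acetonitrile and lowers it by 0.3 kcal/mol in toluene: the second counts as about the same as in the gas phase. SMD lowers the barrier by 0.8 kcal/mol in acetonitrile and lowers it by 0.3 kcal/mol in toluene: the second counts as about the same as in the gas phase. Which of the two continuum models is used, the conductor-like one or SMD, moves the barrier by no more than 0.5 kcal/mol for either solvent. By charge is meant the IAO charge. The labelled atoms are the boron B2, the ring-bearing carbon C1, the middle carbon C7 and the methylene carbon C3, and the bonds changing at them are B2-C1, which forms, B2-C3, which breaks, C3-C7, which rises to a double bond, and C7-C1, which drops to a single bond. At the transition state the labelled atoms bear 0.26 e less charge, signs aside, than at the reactant end of the path. Of every 100 steps computed alike whose labelled atoms bear over 0.10 e less charge, signs aside, at the transition state, acetonitrile in the conductor-like model lowers the barrier in 31, leaves it about the same in 35 and raises it in 34: this step is one of the 31 with the lower barrier; in SMD acetonitrile lowers this step's barrier.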